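`C[C:4]#[N+:2][S-:3].CO[CH:8]=[CH2:1]>>CO[C@H:8]1[S:3][N:2]=[C:4](C)[CH2:1]1`

`c1ccc([C:4]#[N+:2][S-:3])cc1.CO[CH:8]=[CH2:1]>>CO[C@@H:8]1[S:3][N:2]=[C:4](c2ccccc2)[CH2:1]1`

The two reactions drawn here belong to one class: read from left to right, each is a 1,3-dipolar cycloaddition of a nitrile sulfide to an alkene.

One thing differs between the two drawings: the group on C4, a methyl group in the methyl member and a phenyl ring in the phenyl member. The phenyl ring is joined to C4 through one of its ring carbons. Everything else is shared. The nitrile sulfide is a chain of three atoms, C4, N2 and S3, with C4 triple-bonded to N2, a formal plus charge on N2 and a formal minus charge on S3. The partner in both reactions is methyl vinyl ether: C1 is the methylene end of the alkene, and C8 is the alkene carbon that carries the methoxy group. Two bonds form: C4-C1 and S3-C8. C1-C8 drops to a single bond. C4-N2, drawn triple in the nitrile sulfide, is drawn double in the product. Neither reaction breaks a bond outright. The varied group sits directly on C4, an atom that gains a bond. Each product is a five-membered ring of one sulfur, one nitrogen and three carbons. Round the ring the sequence runs S3, N2, C4, C1, C8, with C8 bonded back to S3. C8 keeps its methoxy group and one hydrogen.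

At 1.0 kcal/mol or less a gap counts as too close to call; the two barriers have the same kind of zero: the separated molecules; all barriers here are electronic energies in the gas phase; no structure is optimised anew for either level: the geometries are those of B3LYP-D3(BJ)/def2-SVP.

At B3LYP/def2-SVP, the methyl member has a barrier of 10.1 kcal/mol and the phenyl member one of 11.3 kcal/mol; the gap is 1.2 kcal/mol, and the lower barrier is the methyl member's.

At B3LYP-D3(BJ)/def2-SVP the barrier is 3.8 kcal/mol for the methyl member and 4.0 kcal/mol for the phenyl member; with 0.2 kcal/mol between the two, the barriers are too close to call.

With the change of level the methyl member's barrier moves by -6.3 kcal/mol and the phenyl member's by -7.3 kcal/mol; the phenyl member's barrier less the methyl member's makes a gap of +1.2 kcal/mol before the change and of +0.2 kcal/mol after, a move of 1.0 kcal/mol.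

With 522 pairs of 364 reactions of this class counted, barriers move by 9.3 kcal/mol in the median, gaps by 0.6 kcal/mol, each taken without its sign; in eight of ten pairs the gap moves by 1.8 kcal/mol at most; where the gap is called at B3LYP/def2-SVP, in 317 pairs, the order holds at B3LYP-D3(BJ)/def2-SVP in 227, turns in 8 and is too close to call in 82; this pair is among those counted.

If a further pair of this class is in question, the gap at B3LYP-D3(BJ)/def2-SVP is usually found within 1.8 kcal/mol of the gap at B3LYP/def2-SVP; the barriers themselves move at least twice as far: 9.3 kcal/mol in the median against 0.6 kcal/mol; none of these numbers says how accurate either level is.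

This pair's own move of the gap, 1.0 kcal/mol, lies within the 1.8 kcal/mol that covers eight cases of ten; the pair's order, called at B3LYP/def2-SVP, comes too close to call at B3LYP-D3(BJ)/def2-SVP.

How often such an estimate holds was counted on some computed cases of the class; for further cases it may hold less often.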